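Two bonds have to form in `C[N:5]=[N+:4]=[N-:2].C[C:3]#[C:8]c1cc(F)cc(F)c1>>C[n:5]1[n:4][n:2][c:3](C)[c:8]1-c1cc(F)cc(F)c1`: N5-C8, which joins the methyl-bearing nitrogen of the azide to the alkyne carbon that carries the difluorophenyl ring, and N2-C3, which joins the terminal nitrogen to the alkyne carbon that carries the methyl group. No bond has to break outright. The N4-N2 bond is drawn double in the azide and the C8-C3 bond is drawn triple in the alkyne, and both end up inside the new ring. The product has a five-membered ring of three nitrogen atoms and two carbon atoms, with the methyl group of the azide on a ring nitrogen and the two substituents of the alkyne on the ring carbons.

The step drawn here, read from left to right, is a 1,3-dipolar cycloaddition of an azide to an alkyne.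

How high is the barrier of this step? What number does it take when the kind of energy changes, and what number when the method or the medium changes? All the figures that answer these questions belong to one saddle point.

Barriers are counted from the complex of the two partners; unless something else is named they are given in electronic energy, in the gas phase, at ωB97M-V/def2-TZVP//B3LYP-D3(BJ)/def2-SVP. On this convention the calculation gives a barrier in electronic energy above the complex of the two partners at ωB97M-V/def2-TZVP//B3LYP-D3(BJ)/def2-SVP in the gas phase that comes to 24.8 kcal/mol.

The first addition to the bare electronic energy is the zero-point energy, and with it the calculation has a barrier in electronic energy with zero-point energy above the complex of the two partners at ωB97M-V/def2-TZVP//B3LYP-D3(BJ)/def2-SVP in the gas phase that comes to 24.8 kcal/mol.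

The enthalpy of activation is the difference in enthalpy between the saddle point and the minimum it starts from, built from the electronic energy with zero-point and thermal terms. The thermal terms lead to a barrier in enthalpy above the complex of the two partners at ωB97M-V/def2-TZVP//B3LYP-D3(BJ)/def2-SVP in the gas phase that comes to 23.8 kcal/mol.

Free energy is the next kind. The harmonic treatment yields a barrier in free energy (harmonic, 1 atm) above the complex of the two partners at ωB97M-V/def2-TZVP//B3LYP-D3(BJ)/def2-SVP in the gas phase that comes to 27.4 kcal/mol.

The low modes can also be treated after Grimme, which yields a barrier in free energy (low modes after Grimme, 1 atm) above the complex of the two partners at ωB97M-V/def2-TZVP//B3LYP-D3(BJ)/def2-SVP in the gas phase that comes to 26.3 kcal/mol.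

The standard state is the last choice of this kind. The calculation has a barrier in free energy (harmonic, 1 M) above the complex of the two partners at ωB97M-V/def2-TZVP//B3LYP-D3(BJ)/def2-SVP in the gas phase that comes to 27.4 kcal/mol.

What happens to the barrier when the geometries stay as they are and the method for the energy changes? With the saddle point and the minima on both sides kept as optimised at B3LYP-D3(BJ)/def2-SVP, the barrier in electronic energy above the complex of the two partners in the gas phase comes to 21.6 kcal/mol at B3LYP-D3(BJ)/def2-SVP, 27.3 kcal/mol at M06-2X/def2-TZVP, 21.0 kcal/mol at PBE0-D3(BJ)/def2-SVP, 22.6 kcal/mol at PBE0-D3(BJ)/def2-TZVP and 24.8 kcal/mol at ωB97M-V/def2-TZVP. One method can be set directly against the one that gave the geometries. Going from B3LYP-D3(BJ)/def2-SVP to M06-2X/def2-TZVP//B3LYP-D3(BJ)/def2-SVP, in electronic energy in the gas phase, raises the barrier, counted from the complex of the two partners, by 5.7 kcal/mol.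

The medium is the last thing to vary, here with two solvents. Going from the gas phase to a conductor-like polarizable continuum model of acetonitrile at B3LYP-D3(BJ)/def2-SVP, in electronic energy, moves the barrier, counted from the complex of the two partners, by 0.7 kcal/mol, which counts as about the same. For the second solvent, going from the gas phase to a conductor-like polarizable continuum model of toluene at B3LYP-D3(BJ)/def2-SVP, in electronic energy, moves the barrier, counted from the complex of the two partners, by 0.4 kcal/mol, which counts as about the same.

The step has a -64.9 kcal/mol reaction energy in electronic energy between the minima at the two ends of the path at B3LYP-D3(BJ)/def2-SVP in the gas phase. It also shows a -68.2 kcal/mol reaction energy in electronic energy between the minima at the two ends of the path at ωB97M-V/def2-TZVP//B3LYP-D3(BJ)/def2-SVP in the gas phase.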